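What does the step `COC(=O)[CH:1]=[N+:3]=[N-:7].C[C:5](C1CC1)=[S:2]>>COC(=O)[C@H:1]1[N:3]=[N:7][C@@:5](C)(C2CC2)[S:2]1` make of its two molecules, and which bonds between the labelled atoms are new or gone?

C1 of the diazo compound `COC(=O)[CH:1]=[N+:3]=[N-:7]` carries one hydrogen and a methyl ester group, and its double bond runs to N3, which has a formal positive charge and a further double bond to the terminal N7, with a formal negative charge. C5 of the second molecule, `C[C:5](=[S:2])C1CC1`, carries a methyl group and a cyclopropyl ring, and is double-bonded to the sulfur S2. As drawn, from left to right, this step is a 1,3-dipolar cycloaddition of a diazo compound to a thiocarbonyl group.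

The product `COC(=O)[C@H:1]1[N:3]=[N:7][C@@:5](C)(C2CC2)[S:2]1` is a single molecule, a five-membered ring of C1, N3, N7, C5 and S2 with no formal charges. Two bonds form: C1-S2 joins the ester-bearing carbon to the sulfur, and N7-C5 joins the terminal nitrogen to the thiocarbonyl carbon. C1-N3 drops to a single bond, and S2-C5 drops to a single bond. In the ring, C1 holds its hydrogen and the ester group, and C5 holds the methyl group and the cyclopropyl ring. Both carbons are stereocentres, drawn with a defined configuration.

The energies are electronic, in the gas phase; each reaction energy is taken between the separate, relaxed molecules of the two sides; only the level of the energy changes: the geometries are those of B3LYP-D3(BJ)/def2-SVP. For this step the calculation gives a reaction energy of -20.1 kcal/mol at M06-2X/def2-TZVP and of -24.2 kcal/mol at ωB97M-V/def2-TZVP; that is a shift of -4.1 kcal/mol. Within the class, over 71 counted steps, the same change of level shifts the reaction energy by -3.3 kcal/mol in the median, by -4.0 kcal/mol to -2.6 kcal/mol in eight of ten; this step is among those counted and lies under that span. On a further step of the class, the class's rule gives its reaction energy at ωB97M-V/def2-TZVP as the one at M06-2X/def2-TZVP less 3.3 kcal/mol, usually to within 0.7 kcal/mol, as far as that span reaches from the median; the margin tells how well the one level can stand in for the other in this class, not how accurate either is. For this step the rule yields -20.1 kcal/mol less 3.3 kcal/mol, that is -23.4 kcal/mol; the calculation at ωB97M-V/def2-TZVP has -24.2 kcal/mol, a gap of 0.8 kcal/mol, outside the margin.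

How often such an estimate holds was counted on some computed cases of the class; for further cases it may hold less often.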